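The reactant `C[C@@]1(C=O)C[C@H:8]2[CH:7]=[CH:9][C@@H:3]1[N:5]=[N:1]2` is a bridged bicycle with C3 and C8 at its bridgeheads. Each of these carbons bears one hydrogen and is bonded to one nitrogen: C3 to N5 and C8 to N1. A double bond joins N1 and N5, and another joins C7 and C9, with C7 attached to C8 and C9 attached to C3. The third bridge is saturated, and its two ends are unlike. A methylene group stands next to C8, whereas a quaternary carbon bearing a methyl group and a formyl group stands next to C3. As drawn, the bonds C8-N1 and N5-C3 thus have different surroundings.

The change to be followed is `C[C@@]1(C=O)C[C@H:8]2[CH:7]=[CH:9][C@@H:3]1[N:5]=[N:1]2>>C[C@@]1(C=O)C[CH:8]=[CH:7][CH:9]=[CH:3]1.[N:1]#[N:5]`. Both carbon-nitrogen bonds, C8-N1 and N5-C3, break. C8-C7 and C3-C9 each rise to a double bond, C9-C7 drops to a single bond, and N1-N5 rises to a triple bond. The carbon framework remains as the ring of six carbons `C[C@]1(C=O)C=CC=CC1`, with the methyl and formyl groups still on its quaternary carbon, and the two nitrogens depart as `N#N`. As drawn, from left to right, this step is a retro-Diels-Alder loss of dinitrogen from the bridged adduct of an azine and an alkene or allene.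

How high is the saddle point between these two ends? Is that height one number, or does it shift when the same structures are evaluated at other levels? What does a solvent do to it? A barrier needs a convention before it can be quoted: energies are given in electronic energy at ωB97M-V/def2-TZVP//B3LYP-D3(BJ)/def2-SVP in the gas phase and a barrier is counted from the reactant at its lowest located minimum, unless something else is named. On these terms, the saddle point of this step presents a 9.8 kcal/mol barrier at ωB97M-V/def2-TZVP//B3LYP-D3(BJ)/def2-SVP in the gas phase, in electronic energy, above the reactant at its lowest located minimum.

Other levels can now be applied to the identical structures. Side by side, one set of structures, the saddle point and the minima on both sides as optimised at B3LYP-D3(BJ)/def2-SVP, gives a barrier in electronic energy above the reactant at its lowest located minimum in the gas phase of 6.5 kcal/mol at B3LYP-D3(BJ)/def2-SVP, 5.2 kcal/mol at B3LYP-D3(BJ)/def2-TZVP, 10.1 kcal/mol at PBE0-D3(BJ)/def2-SVP and 9.8 kcal/mol at ωB97M-V/def2-TZVP. Taking the level of the geometries as the reference, in electronic energy in the gas phase, the change from B3LYP-D3(BJ)/def2-SVP to B3LYP-D3(BJ)/def2-TZVP//B3LYP-D3(BJ)/def2-SVP lowers the barrier, counted from the reactant at its lowest located minimum, by 1.3 kcal/mol. Against the same reference, in electronic energy in the gas phase, the change from B3LYP-D3(BJ)/def2-SVP to PBE0-D3(BJ)/def2-SVP//B3LYP-D3(BJ)/def2-SVP raises the barrier, counted from the reactant at its lowest located minimum, by 3.6 kcal/mol.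

Two solvents come last, each in two forms. At B3LYP-D3(BJ)/def2-SVP, in electronic energy, a conductor-like polarizable continuum model of acetonitrile in place of the gas phase raises the barrier, counted from the reactant at its lowest located minimum, by 2.0 kcal/mol; at B3LYP-D3(BJ)/def2-SVP, in electronic energy, the SMD (solvation model based on density) continuum model of acetonitrile in place of the gas phase raises the barrier, counted from the reactant at its lowest located minimum, by 2.3 kcal/mol. For the second solvent, at B3LYP-D3(BJ)/def2-SVP, in electronic energy, a conductor-like polarizable continuum model of toluene in place of the gas phase raises the barrier, counted from the reactant at its lowest located minimum, by 1.1 kcal/mol; at B3LYP-D3(BJ)/def2-SVP, in electronic energy, the SMD (solvation model based on density) continuum model of toluene in place of the gas phase raises the barrier, counted from the reactant at its lowest located minimum, by 1.1 kcal/mol.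

What remains is the far end of the path. The step ends with a -37.8 kcal/mol reaction energy at B3LYP-D3(BJ)/def2-SVP in the gas phase, in electronic energy, between the minima at the two ends of the path. The step shows a -39.9 kcal/mol reaction energy at ωB97M-V/def2-TZVP//B3LYP-D3(BJ)/def2-SVP in the gas phase, in electronic energy, between the minima at the two ends of the path.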